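Student: In `C1=[C:6]=[N+:7]([CH3:9])[N-]N1>>c1[nH]n[n:7][c:6]1[CH3:9]`, what does the methyl group have to do, and how much does that cost?

Tutor: Look at the ring of three atoms in which the bonds change: the methyl carbon C9, the ring nitrogen N7 that holds it in the reactant, and the ring carbon C6 next to N7. In the reactant `[CH3:9][N+:7]1=[C:6]=CN[N-]1` N7 is drawn with a positive formal charge and is doubly bonded to C6, which in turn is doubly bonded to the next ring carbon. The neighbour of N7 on the other side is a nitrogen drawn with a negative formal charge, and an N-H unit completes the five-membered ring. In the product `[CH3:9][c:6]1c[nH]n[n:7]1` the methyl group stands on C6, N7 has only its two ring neighbours, and no formal charges are drawn. Two bonds change: C9-N7 breaks and C9-C6 forms. The five ring atoms keep their neighbours, and the methyl group keeps its three hydrogens.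

That leaves several open questions. How long are the two changing bonds when C9 is held between N7 and C6? How much bonding does C9 have to each of them there? Which side does the saddle point look like?

Take the distances at the two sides as a scale. The calculation gives a C9-N7 distance of 1.46 Å in the reactant as the data set optimised it, and for the new bond it gives a C9-C6 distance of 1.50 Å in the product as the data set optimised it. Between those pictures stands the saddle point, where the calculation gives 1.83 Å for C9-N7 and 2.02 Å for C9-C6 at the transition state.

Distances alone do not say how much bonding there is, and for that we turn to bond orders; charges are IAO charges and bond orders are Wiberg bond orders in the IAO basis, at B3LYP-D3(BJ)/def2-SVP on the data set's geometries. At the three-membered arrangement the calculation finds a C9-N7 bond order of 0.52 at the transition state and a C9-C6 bond order of 0.42. Counted as shares of the whole change, C9-N7 stands at 48% of its change in bond order, and C9-C6 stands at 40% of its change in bond order. On the average of the two, the two forming and breaking bonds have made 44% of their change in bond order on average. As for which side it looks like, the calculation's verdict is that the saddle point is central.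

What happens to the charge on the nitrogen that is drawn positive? For N7 the calculation gives a charge of 0.08 e on N7 in the reactant as the data set optimised it and a charge of -0.12 e on N7 at the transition state.

Now the energies, and a word on convention: what follows is electronic energy with zero-point energy at B97-D3/def2-mSVP in the gas phase wherever nothing else is named, with each barrier counted from the reactant as the data set optimised it. Bond orders, charges and any energy named at B3LYP-D3(BJ)/def2-SVP are ours, on the geometries of the data set of Grambow, Pattanaik and Green; the energies at B97-D3/def2-mSVP are that set's own; it checked that the motion of the imaginary mode fits the bonds that change, and it reports no path followed down from the saddle point. The data set lists this step in the opposite direction: the side told here as the reactant is the one that it lists as the product, and the barrier told here is counted from the data set's own energies of the saddle point and of that side. How high is the climb to the saddle point? The calculation gives a barrier in electronic energy with zero-point energy at B97-D3/def2-mSVP in the gas phase (above the reactant as the data set optimised it) that comes to 55.9 kcal/mol. How do the two sides compare? The calculation gives a reaction energy of -45.1 kcal/mol in electronic energy with zero-point energy at B97-D3/def2-mSVP in the gas phase (between the two sides as the data set optimised them). For the way back, with the methyl group returned from C6 to N7, the calculation gives a reverse barrier in electronic energy with zero-point energy at B97-D3/def2-mSVP in the gas phase (above the product as the data set optimised it) that comes to 101.0 kcal/mol.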